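What could a forecaster see here, and what stayed hidden? Visible were the drawn structures, the bonds that change, the level and the medium. Hidden was every number of the calculation. The reaction on the page is `CC(C)/[CH:1]=[S+:9]/[O-:8].C[C:2]#[C:4]C=O>>CC(C)[C@@H:1]1[S:9][O:8][C:4](C=O)=[C:2]1C`. As drawn, from left to right, this step is a 1,3-dipolar cycloaddition of a sulfine (a thiocarbonyl oxide) to an alkyne. Partner A is `CC(C)/[CH:1]=[S+:9]/[O-:8]`, which bears C1, O8 and S9, and partner B is `C[C:2]#[C:4]C=O`, which bears C2 and C4.

What can be read off the drawing? C1 bears the isopropyl group and is joined to S9, and S9 is joined to O8. C2 bears a methyl group and C4 bears the formyl group. On the right, C1-C2 and O8-C4 are new bonds, C1-S9 drops to a single bond, and C2-C4 drops from a triple to a double bond. The two new bonds close a ring of five atoms: C1, S9, O8, C4 and C2.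

From these structures alone the forecaster reasoned that C1 should be the nucleophilic end of the dipole. It reasoned that the aldehyde group would polarise the alkyne and would make C2 the electrophilic position. C4 was thought to be the position that an oxygen nucleophile would reach last. The forecaster concluded that C1-C2 should lead and that O8-C4 should lag. The carbon-carbon distance at the transition state was expected to be clearly shorter than the oxygen-carbon distance.

The forecaster argued that the barrier in free energy would carry an entropy cost for bringing two molecules together. It thought that a sulfine would be a less reactive dipole than the common nitrogen-based ones, and that the alkyne would be a stiffer partner than an alkene. The aldehyde group and the orbital match between C1 and C2 should keep the electronic part of the barrier in check. The forecaster inferred that the transition state should lie early, since both forming bonds should still be long and the ring closure should run strongly downhill.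

What has to be known first? Whether a saddle point links the two sides directly. The optimised structure has a single imaginary frequency of 380i cm-1, and the path runs in one stage.

Next comes the distance across the new carbon-carbon contact. The finished ring has C1-C2 measuring 1.52 Å at the product end of the path, and the saddle point has C1-C2 measuring 2.15 Å at the transition state. The forecast of 2.15 Å for C1-C2 was exactly right, which counts as a hit.

The oxygen end needs the same two distances. The ring has O8-C4 measuring 1.37 Å at the product end of the path, and the saddle point has O8-C4 measuring 2.24 Å at the transition state. The forecast of 2.55 Å for O8-C4 was 0.31 Å too long.

A distance leaves open how much bonding is present. By bond order is meant the Wiberg bond order in the IAO basis, by charge the IAO charge, at B3LYP-D3(BJ)/def2-SVP. The two new contacts carry a bond order of 0.39 for C1-C2 at the transition state and a bond order of 0.24 for O8-C4. The bonds of the old framework stand at a bond order of 1.30 for C1-S9, a bond order of 2.35 for C2-C4 and a bond order of 1.17 for S9-O8.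

How far has each new bond travelled? C1-C2 stands at 39% of its change in bond order, and O8-C4 stands at 23% of its change in bond order. On average the two forming bonds stand at 31% of their change in bond order. The saddle point also has a synchronicity of 0.75 at the transition state. Of the stretching of the two forming bonds in the imaginary mode, C1-C2 makes up 69%. As for the sequence, along the path C1-C2 changes before O8-C4.

Where on the path does this place the saddle point? The blind forecast that the transition state would be early holds: the transition state is early.

The energies remain, and a sceptic asks for the two ends of the path before the pass between them. Energies are given in free energy (low modes after Grimme, 1 atm) at ωB97M-V/def2-TZVP//B3LYP-D3(BJ)/def2-SVP in the gas phase, unless something else is named, and a barrier is counted from the separated molecules. Between the two ends the calculation has a reaction energy of -34.3 kcal/mol in free energy (low modes after Grimme, 1 atm) between the separate, relaxed molecules of the two sides at ωB97M-V/def2-TZVP//B3LYP-D3(BJ)/def2-SVP in the gas phase.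

How high is the pass, and how much does the answer depend on the method? With the saddle point and the minima on both sides kept as optimised at B3LYP-D3(BJ)/def2-SVP, the barrier in free energy (low modes after Grimme, 1 atm) above the separated molecules in the gas phase comes to 25.7 kcal/mol at B3LYP-D3(BJ)/def2-SVP, 31.2 kcal/mol at M06-2X/6-311+G(d,p), 32.9 kcal/mol at PBE0-D3(BJ)/def2-TZVP, 31.0 kcal/mol at ωB97X-D/def2-SVP and 36.7 kcal/mol at ωB97M-V/def2-TZVP. The blind forecast of 28.0 kcal/mol for the barrier in free energy (low modes after Grimme, 1 atm) above the separated molecules at ωB97M-V/def2-TZVP//B3LYP-D3(BJ)/def2-SVP in the gas phase was 8.7 kcal/mol too low.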